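A: What does it cost to get from the left side to the right side of `C[C:5]([C-:4](C#N)[N+:2](Cc1ccccc1)=[CH2:3])=[O:6]>>C[C:5]1=[C:4](C#N)[N:2](Cc2ccccc2)[CH2:3][O:6]1`?

B: What kind of step is it?

A: The step drawn here, read from left to right, is a ring closure of an acyl azomethine ylide to a 4-oxazoline.

B: Which bonds have to change?

A: C3-O6 forms, between the methylene end and the carbonyl oxygen, and it is the one new bond. As drawn, N2-C3 drops to a single bond, C5-O6 drops to a single bond, and C4-C5 rises to a double bond. The product holds a five-membered ring.

B: What sits on the reacting atoms?

A: C4 carries the cyano group, C5 the methyl group and N2 the benzyl group. C3 carries two hydrogens.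

B: When the oxygen reaches C3, how close are the two atoms, and how much of the bond exists?

A: The charges are IAO charges and the bond orders are of Wiberg's kind, in the IAO basis, at B3LYP-D3(BJ)/def2-SVP. The optimised transition state has a C3-O6 distance of 2.05 Å at the transition state, and the path ends with a C3-O6 distance of 1.45 Å at the product end of the path. The new bond at the saddle point appears as C3-O6 with a bond order of 0.36 at the transition state. C3-O6 has made 33% of its change in bond order.

B: And the drawn double bonds, what has become of them at that point?

A: The same structure has N2-C3 with a bond order of 1.46, C5-O6 with a bond order of 1.47 and C4-C5 with a bond order of 1.32. This is an early transition state, and along the path the bonds change in one stage.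

B: Which of the two meeting atoms changes its charge on the way up?

A: C3 starts with -0.20 e on C3 at the reactant end of the path and arrives at -0.03 e on C3 at the transition state. O6 starts with -0.47 e on O6 at the reactant end of the path and arrives at -0.44 e on O6 at the transition state.

B: How high, then, is the climb?

A: The level is ωB97M-V/def2-TZVP//B3LYP-D3(BJ)/def2-SVP in the gas phase, the energies are given in electronic energy and a barrier is counted from the minimum at the reactant end of the path, unless something else is named. The calculation gives a barrier that comes to 5.9 kcal/mol above the minimum at the reactant end of the path, in electronic energy at ωB97M-V/def2-TZVP//B3LYP-D3(BJ)/def2-SVP in the gas phase.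

B: And where does the step end?

A: The ring closes with a reaction energy that comes to -11.3 kcal/mol between the minima at the two ends of the path, in electronic energy at ωB97M-V/def2-TZVP//B3LYP-D3(BJ)/def2-SVP in the gas phase.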